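Start with the two molecules as drawn, the way you would plan any reaction. `[H]/N=[CH:7]/[CH3:8]` is a small imine. Its carbon, C7, carries one hydrogen, H7, and a methyl group, whose carbon is C8 and which holds H8 among its hydrogens. The imine nitrogen carries only its own hydrogen. The partner, `C[NH:2][CH:4]=[O:1]`, is a formamide: C4 has its own hydrogen, a double bond to O1 and a single bond to N2, and N2 carries a methyl group.

Comparing the two sides, this is a hydrogen handover between the molecules. H7 leaves C7 for C4, and H8 leaves C8 for O1. C4-H7 and O1-H8 form. C7-H7 and C8-H8 break. C8-C7 rises to a double bond, and C4-O1 drops to a single bond. The imine ends up as `[CH2:8]=[C:7]=N`, with C7 double-bonded to both C8 and the nitrogen. The formamide ends up as `C[NH:2][CH2:4][OH:1]`, with a hydroxyl group on C4 beside N2.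

The saddle point and the minima on both sides were optimised at B3LYP-D3(BJ)/def2-SVP, and every other level is a single point on those geometries. At that saddle point, six of the seven named atoms form a ring, and a bond that changes only in its computed order lies outside it.

What is the barrier for this handover? How far does the number differ from level to level? And what is the energy of the overall change on each?

Barriers are counted from the separated molecules; unless something else is named they are given in electronic energy, in the gas phase, at B3LYP-D3(BJ)/def2-SVP. The step carries a barrier in electronic energy above the separated molecules at B3LYP-D3(BJ)/def2-SVP in the gas phase that comes to 66.2 kcal/mol. One single point on the same structures returns a barrier in electronic energy above the separated molecules at M06-2X/def2-TZVP//B3LYP-D3(BJ)/def2-SVP in the gas phase that comes to 72.0 kcal/mol. The second single point returns a barrier in electronic energy above the separated molecules at ωB97M-V/def2-TZVP//B3LYP-D3(BJ)/def2-SVP in the gas phase that comes to 73.3 kcal/mol.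

Now the overall change, from the two starting molecules to the two products. The calculation gives a reaction energy in electronic energy between the separate, relaxed molecules of the two sides at B3LYP-D3(BJ)/def2-SVP in the gas phase that comes to 37.9 kcal/mol. The first single point yields a reaction energy in electronic energy between the separate, relaxed molecules of the two sides at M06-2X/def2-TZVP//B3LYP-D3(BJ)/def2-SVP in the gas phase that comes to 32.3 kcal/mol. The second yields a reaction energy in electronic energy between the separate, relaxed molecules of the two sides at ωB97M-V/def2-TZVP//B3LYP-D3(BJ)/def2-SVP in the gas phase that comes to 34.6 kcal/mol.

Last, the barrier from each single point goes beside the barrier from the level that produced the geometries, in the same order. In electronic energy in the gas phase, the change from B3LYP-D3(BJ)/def2-SVP to M06-2X/def2-TZVP//B3LYP-D3(BJ)/def2-SVP raises the barrier, counted from the separated molecules, by 5.8 kcal/mol. For the second single point, in electronic energy in the gas phase, the change from B3LYP-D3(BJ)/def2-SVP to ωB97M-V/def2-TZVP//B3LYP-D3(BJ)/def2-SVP raises the barrier, counted from the separated molecules, by 7.0 kcal/mol.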